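`C[BH-:4](C)[N+:3](C(F)(F)F)=[C:5](C)C>>C[B:4](C)[N:3](C(F)(F)F)[CH:5](C)C`

`C[BH-:4](C)[N+:3](C(F)F)=[C:5](C)C>>C[B:4](C)[N:3](C(F)F)[CH:5](C)C`

The two reactions drawn here belong to one class: read from left to right, each is a hydride shift from boron to carbon in the Lewis adduct of a borane and an imine.

What stays the same in both: B4 carries two methyl groups and H4 and is bonded to N3, and N3 is doubly bonded to C5, which carries two methyl groups of its own. Formal charges as drawn are minus on B4 and plus on N3, so each reactant is neutral overall. The bond changes are also shared: H4-C5 forms, B4-H4 breaks, and C5-N3 drops to a single bond. B4 and N3 are joined on both sides of the arrow. The one group that differs sits on N3, an atom directly bonded to both B4 and C5, the two atoms between which H4 moves. In the trifluoromethyl member, the carbon attached to N3 bears three fluorines; in the difluoromethyl member, it bears two fluorines and a hydrogen. That group takes no part in the bonds that form or break. Each product has no formal charges: B4 carries two methyl groups and N3, and N3 carries B4, the fluorinated group and C5, which is now the central carbon of an isopropyl group with the former H4 on it.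

Either member's barrier starts from the reactant at its lowest located minimum; all barriers here are electronic energies in the gas phase; two barriers that lie 1.0 kcal/mol or less apart count as too close to call; both levels use one set of geometries, optimised at B3LYP-D3(BJ)/def2-SVP.

At B3LYP-D3(BJ)/def2-SVP the calculation gives 14.4 kcal/mol for the trifluoromethyl member and 20.7 kcal/mol for the difluoromethyl member: the trifluoromethyl member has the lower barrier, by 6.3 kcal/mol.

The trifluoromethyl member's barrier stands at 15.0 kcal/mol and the difluoromethyl member's at 21.5 kcal/mol at B3LYP-D3(BJ)/def2-TZVP; the trifluoromethyl member's is the lower by 6.5 kcal/mol.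

The trifluoromethyl member's barrier moves by +0.6 kcal/mol from B3LYP-D3(BJ)/def2-SVP to B3LYP-D3(BJ)/def2-TZVP, the difluoromethyl member's by +0.8 kcal/mol: the gap (the difluoromethyl member's barrier less the trifluoromethyl member's) goes from +6.3 kcal/mol to +6.5 kcal/mol and so moves by 0.2 kcal/mol.

Across 130 counted pairs of 95 reactions in this class, a single barrier moves by a median of 0.3 kcal/mol, the gap of a pair by a median of 0.3 kcal/mol, signs left aside; eight of ten gaps stay within 0.5 kcal/mol; the order that is called at B3LYP-D3(BJ)/def2-SVP, in 83 pairs, stands at B3LYP-D3(BJ)/def2-TZVP in 80, is turned round in none and is too close to call in 3; the count takes in this pair too.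

Turning to a further pair of the class, the gap at B3LYP-D3(BJ)/def2-SVP stands for the gap at B3LYP-D3(BJ)/def2-TZVP, give or take 0.5 kcal/mol in eight cases of ten; the barriers themselves move no further in this class: 0.3 kcal/mol in the median against 0.3 kcal/mol; how true either level is lies outside these numbers.

For this pair the gap's move is 0.2 kcal/mol: within the 0.5 kcal/mol that covers eight cases of ten; the order of the two holds, with the trifluoromethyl member the lower at B3LYP-D3(BJ)/def2-SVP as at B3LYP-D3(BJ)/def2-TZVP.

How often such an estimate holds was counted on some computed cases of the class; for further cases it may hold less often.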